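The forecaster reasoned from `c1ccccc1-n1c(=O)[nH]c2ccc[n:4]c21.C(=C)[CH2:1][Br:2]>>n1(c([nH]c2ccc[n+:4](c12)[CH2:1]C=C)=O)-c1ccccc1.[Br-:2]` that two neutral partners would become an ion pair. In kind, the step is a substitution of halide by the ring nitrogen of a pyridine-type ring. The forecaster pictured N4 attacking C1 from the back, with bromide leaving along a nearly collinear axis. The forecaster judged the growing separation of charge to be the main source of the barrier, since nothing would stabilise it. Bromide should leave easily, but the forecaster argued that the barrier would remain. The vinyl group next to C1 was expected to overlap with the breaking and forming bonds and to ease the barrier. The fused cyclic urea should donate some electron density into the pyridine ring, and that should raise the nucleophilicity of N4. The phenyl group near N4 was expected to impede the approach, though twisting of that ring should ease this. The forecaster assumed that the urea hydrogen could not easily stabilise the departing bromide. The forecaster concluded with one figure for the barrier. The forecaster pictured a fairly late transition state, because the ion pair would need to go far before gaining enough electrostatic attraction. The carbon-bromine bond was expected to be stretched well beyond its normal length. The forming N4-C1 bond should be fairly short, but it should stay above its final length.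

OrbMol v2 (a neural network potential) provided the energies and structures. Values are gas-phase electronic energy, counted from the two partners' complex, if nothing else is said. The calculation places the step at a barrier of 35.1 kcal/mol. The blind forecast of 25.0 kcal/mol for the barrier lies 10.1 kcal/mol under the calculated value. GFN2-xTB provided charges and Wiberg bond orders. The substrate has given up charge at the saddle point, and the allyl bromide has taken up charge at the transition state. The two changing bonds appear as N4-C1 with a bond order of 0.39 in the transition state and C1-Br2 with a bond order of 0.40. The breaking bond comes with C1-Br2 at 1.96 Å at the reactant end, set beside C1-Br2 at 2.64 Å at the saddle. The forecast of 2.48 Å for C1-Br2 is 0.16 Å shorter than the calculated value. Computed for the forming bond are an N4-C1 distance of 1.48 Å at the product end and an N4-C1 distance of 1.91 Å in the transition structure. The forecast of 2.03 Å for N4-C1 is 0.12 Å longer than the calculated value. The barrier is that of one initial conformer. The potential stands in for ωB97M-V with def2-TZVPD.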